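`[CH:8]#[N+:6][CH2-:9].c1coc([C:5]#[CH:1])c1>>c1coc([C:5]2=[CH:1][CH2:9][N:6]=[CH:8]2)c1`

`c1ccc([C:8]#[N+:6][CH2-:9])cc1.c1coc([C:5]#[CH:1])c1>>c1ccc([C:8]2=[N:6][CH2:9][CH:1]=[C:5]2c2ccco2)cc1`

As drawn, from left to right, either reaction is a 1,3-dipolar cycloaddition of a nitrile ylide to an alkyne.

The hydrogen member and the phenyl member share one alkyne partner: a furan ring that carries an ethynyl group on a ring carbon next to its oxygen. In that partner C5 is the alkyne carbon joined to the furan ring, and C1 is the terminal alkyne carbon, which bears one hydrogen. Both members also share the three-atom core of the ylide, formed by C8, N6 and C9. C8 is the nitrile carbon, N6 bears a formal positive charge, and C9 is a methylene end with a formal negative charge. Two bonds form in each reaction: C8-C5 joins the nitrile carbon to the alkyne carbon that bears the furan ring, and C9-C1 joins the methylene end to the terminal alkyne carbon. C5-C1 and C8-N6 each drop to a double bond, and no bond breaks as drawn. The one group that differs stands on C8: a hydrogen atom in the hydrogen member, a phenyl ring in the phenyl member. It therefore sits directly on an atom that gains a bond. Each product is a five-membered ring that holds one nitrogen atom. The ring runs through C5, C1, C9, N6 and C8, and the furan ring stays on C5.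

For either member a barrier is the height above the separated molecules; the barriers are given in electronic energy, all of them at B3LYP-D3(BJ)/def2-SVP; no lower barrier is named where the two lie within 1.0 kcal/mol; no structure is optimised anew in the solvent model: the geometries are the gas-phase ones. In the gas phase one finds a barrier of 5.0 kcal/mol for the hydrogen member and of 2.8 kcal/mol for the phenyl member; between the two lies a gap of 2.2 kcal/mol, the phenyl member being the lower. The hydrogen member's barrier stands at 6.8 kcal/mol and the phenyl member's at 4.5 kcal/mol in a conductor-like polarizable continuum model of acetonitrile: the phenyl member has the lower barrier, by 2.3 kcal/mol. The barriers move by +1.8 kcal/mol for the hydrogen member and by +1.7 kcal/mol for the phenyl member between the gas phase and the conductor-like model of acetonitrile; the phenyl member's barrier less the hydrogen member's makes a gap of -2.2 kcal/mol before the change and of -2.3 kcal/mol after, a move of 0.1 kcal/mol. Over 136 counted pairs, made of 153 reactions of this class, by size, the median move is 1.8 kcal/mol for a barrier and 0.5 kcal/mol for a gap, and eight gaps of ten move by 0.9 kcal/mol or less; 99 of the pairs have a gap that is called in the gas phase: in the conductor-like model of acetonitrile the order is kept in 89 of these, turned round in none and too close to call in 10; the count takes in this pair too. Where a further pair of the class comes in, the gap in the conductor-like model of acetonitrile is estimated as the gap in the gas phase, plus or minus 0.9 kcal/mol in eight cases of ten; against a gap's 0.5 kcal/mol, a barrier's own median move is 1.8 kcal/mol: twice as much or more; these numbers leave aside how near the continuum model comes to the truth. This pair's gap moves by 0.1 kcal/mol, within the allowance of 0.9 kcal/mol; and the order stands: the lower barrier is the phenyl member's in the gas phase and in the conductor-like model of acetonitrile.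

How often such an estimate holds was counted on some computed cases of the class; for further cases it may hold less often.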